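`CN=[C:6]=[N:4]C(C)C.C[C:1](=[O:9])[OH:5]`

What does the barrier of this step amount to, and how many correct numbers can stand under that one word?

Two bonds to make, N4-H5 and C6-O9, and one to break, O5-H5, stand in this reaction: `CN=[C:6]=[N:4]C(C)C.C[C:1](=[O:9])[OH:5]>>C/N=[C:6](/[NH:4]C(C)C)[O:9][C:1](C)=[O:5]`. The step drawn here, read from left to right, is an addition of a carboxylic acid to a carbodiimide over a ring of six, giving the O-acylisourea. H5 leaves O5 and arrives on N4, while O9 attaches to C6. In the drawn product O9-C1 drops to a single bond, C1-O5 rises to a double bond, and N4-C6 drops to a single bond.

Three questions are open. How high does the saddle point stand above the start? How does that height move from one kind of energy to the next? And where does the count begin, with two partners that can lie apart or sit in a complex?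

To fix the terms: unless the sentence names something else, read every energy as electronic energy at ωB97M-V/def2-TZVP on geometries from B3LYP-D3(BJ)/def2-SVP in the gas phase and every barrier as measured from the separated molecules. On that footing the step has a barrier that comes to 6.8 kcal/mol in electronic energy above the separated molecules at ωB97M-V/def2-TZVP//B3LYP-D3(BJ)/def2-SVP in the gas phase.

Zero-point energy is the vibrational energy that a molecule keeps even in its lowest vibrational state. Including it, the saddle point shows a barrier that comes to 6.0 kcal/mol in electronic energy with zero-point energy above the separated molecules at ωB97M-V/def2-TZVP//B3LYP-D3(BJ)/def2-SVP in the gas phase. The barrier, counted from the separated molecules, moves by 0.8 kcal/mol when electronic energy with zero-point energy takes the place of electronic energy at B3LYP-D3(BJ)/def2-SVP in the gas phase: the two values count as about the same.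

Enthalpy is the next kind, and here the step has a barrier that comes to 5.6 kcal/mol in enthalpy above the separated molecules at ωB97M-V/def2-TZVP//B3LYP-D3(BJ)/def2-SVP in the gas phase. The barrier, counted from the separated molecules, falls by 1.2 kcal/mol when enthalpy takes the place of electronic energy at B3LYP-D3(BJ)/def2-SVP in the gas phase.

Free energy comes next, with a barrier that comes to 17.9 kcal/mol in free energy (harmonic, 1 atm) above the separated molecules at ωB97M-V/def2-TZVP//B3LYP-D3(BJ)/def2-SVP in the gas phase. The barrier, counted from the separated molecules, rises by 11.1 kcal/mol when free energy (harmonic, 1 atm) takes the place of electronic energy at B3LYP-D3(BJ)/def2-SVP in the gas phase.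

The treatment of low modes is the next thing to vary, and the step then has a barrier that comes to 18.8 kcal/mol in free energy (low modes after Grimme, 1 atm) above the separated molecules at ωB97M-V/def2-TZVP//B3LYP-D3(BJ)/def2-SVP in the gas phase. The barrier, counted from the separated molecules, rises by 12.0 kcal/mol when free energy (low modes after Grimme, 1 atm) takes the place of electronic energy at B3LYP-D3(BJ)/def2-SVP in the gas phase.

The standard state remains. The harmonic treatment now gives a barrier that comes to 16.0 kcal/mol in free energy (harmonic, 1 M) above the separated molecules at ωB97M-V/def2-TZVP//B3LYP-D3(BJ)/def2-SVP in the gas phase. The treatment of low modes gives a barrier that comes to 16.9 kcal/mol in free energy (low modes after Grimme, 1 M) above the separated molecules at ωB97M-V/def2-TZVP//B3LYP-D3(BJ)/def2-SVP in the gas phase.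

Every barrier up to this point starts from the separated molecules. The other start of the count gives the step a barrier that comes to 17.4 kcal/mol in electronic energy above the complex of the two partners at ωB97M-V/def2-TZVP//B3LYP-D3(BJ)/def2-SVP in the gas phase. The same saddle point shows a barrier that comes to 16.4 kcal/mol in free energy (harmonic, 1 atm) above the complex of the two partners at ωB97M-V/def2-TZVP//B3LYP-D3(BJ)/def2-SVP in the gas phase. It also shows a barrier that comes to 14.8 kcal/mol in enthalpy above the complex of the two partners at ωB97M-V/def2-TZVP//B3LYP-D3(BJ)/def2-SVP in the gas phase. Counted from the complex of the two partners the barrier in electronic energy at B3LYP-D3(BJ)/def2-SVP in the gas phase is 15.4 kcal/mol higher than counted from the separated molecules. The depth of the complex is no sharp number here: in a double-zeta basis close partners borrow each other's basis functions, and that lowers both the complex and the transition state by a few kcal/mol against the separated molecules.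

Where does the step lead? The path has a reaction energy that comes to -5.5 kcal/mol in electronic energy between the minima at the two ends of the path at B3LYP-D3(BJ)/def2-SVP in the gas phase. The path has a reaction energy that comes to -7.3 kcal/mol in electronic energy between the minima at the two ends of the path at ωB97M-V/def2-TZVP//B3LYP-D3(BJ)/def2-SVP in the gas phase.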